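`COC(=O)CC[CH2:7][C:9](=O)[N:6]=[N+:5]=[N-:8]`

C7-N6 forms, C7-C9 breaks and N6-N5 breaks in this reaction: `COC(=O)CC[CH2:7][C:9](=O)[N:6]=[N+:5]=[N-:8]>>COC(=O)CC[CH2:7][N:6]=[C:9]=O.[N:5]#[N:8]`. The step drawn here, read from left to right, is a Curtius rearrangement.

The reactant is one open chain. At its far end stands a methyl ester group, and three methylene groups lead away from that ester. The third of these methylene groups is C7, which carries two hydrogens and is bonded to the carbonyl carbon C9. C9 bears its carbonyl oxygen and, as its third neighbour, N6. N6 starts a chain of three nitrogens, N6, N5 and N8, the azide group of the molecule. As drawn, N6-N5 and N5-N8 are double bonds, N5 has a formal plus charge and N8 has a formal minus charge.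

C7 and N6 both stand on C9 in the reactant, so the new bond joins two neighbours of one carbon. Two further methylene groups lie between C7 and the ester group, and no bond in that stretch of the chain changes.

In the main product, C7 bears N6 in place of C9, and C9-N6 rises to a double bond. C9 now has two neighbours, N6 and its oxygen, and the chain ends in an isocyanate group. N5 and N8 leave as a separate nitrogen molecule, with N5-N8 drawn as a triple bond and neither atom bearing a formal charge.

Gas phase, electronic energies, barriers from the reactant at its lowest located minimum; the geometries come from B3LYP-D3(BJ)/def2-SVP. -0.5 kcal/mol: by so much this step's barrier moves from B3LYP/def2-SVP, 36.5 kcal/mol, to B3LYP-D3(BJ)/def2-SVP, 36.0 kcal/mol. Among the 211 steps of its class computed alike the median move is +0.3 kcal/mol; between -0.2 kcal/mol and +0.6 kcal/mol lie eight of ten: this step lies under the lower end of that span. The class's median move, +0.3 kcal/mol, is small: what counts on a next step of this class computed alike is the allowance: the barrier at B3LYP/def2-SVP with the median added came within 0.5 kcal/mol of the barrier at B3LYP-D3(BJ)/def2-SVP in eight of ten or more of these steps. This step's own sum, 36.8 kcal/mol, misses its barrier at B3LYP-D3(BJ)/def2-SVP by 0.8 kcal/mol: more than the allowance; without the median added the miss is 0.5 kcal/mol; this step is one of the 211 steps counted. On the same geometries the more reliable ωB97M-V/def2-TZVP gives this step a barrier of 28.0 kcal/mol.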